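`COC[N:1]=[N+:6]=[N-:3].COC(=O)O[CH:4]=[C:9](C)C`

What does one group on N1 do to the barrier when an azide closes a ring onto an alkene? The case is a pair of reactions. The methoxymethyl member runs as `COC[N:1]=[N+:6]=[N-:3].COC(=O)O[CH:4]=[C:9](C)C>>COC[N:1]1[N:6]=[N:3][C@H:4](OC(=O)OC)[C:9]1(C)C`. The cyanomethyl member starts from `N#CC[N:1]=[N+:6]=[N-:3]` and meets the same partner, `COC(=O)OC=C(C)C`. The alkene and the three nitrogens of the azide stay as they are; the two members differ at the substituent of N1, where a methylene carbon carries a methoxy group in the one and a cyano group in the other.

N1 is an atom that gains a bond: N1-C9 forms, and at the other end of the azide N3-C4 forms. C9 bears two methyl groups, and C4 bears a hydrogen and the carbonate oxygen. The varied atoms stand next to the methylene carbon, and that carbon stands next to N1. The product holds a five-membered ring of N1, N6, N3, C4 and C9.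

Several questions stay open. How high is the barrier in each member? Does N1-C9, beside the change, differ between the members, and does N3-C4, at the other end of the azide, differ as well? Where does the step end in each member?

The barrier is the place to start. Unless something else is named, an energy here is an electronic energy at ωB97M-V/def2-TZVP on geometries from B3LYP-D3(BJ)/def2-SVP in the gas phase and a barrier is counted from the separated molecules. In the calculation, from the cyanomethyl member to the methoxymethyl member the barrier in electronic energy above the separated molecules at ωB97M-V/def2-TZVP//B3LYP-D3(BJ)/def2-SVP in the gas phase goes up by 3.6 kcal/mol, from 21.2 kcal/mol to 24.8 kcal/mol.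

Now to the transition state of each member. The bond to ask about next is N1-C9, which closes on the atom that carries the group. N3-C4 closes in the same step, on the terminal nitrogen of the azide. On the cyano side, N1-C9 at the transition state of the cyanomethyl member, 2.21 Å, is longer than N3-C4, 2.12 Å. On the methoxy side, N1-C9 at the transition state of the methoxymethyl member, 2.18 Å, is longer than N3-C4, 2.12 Å.

Lengths give one view of the step and bond orders a second, and the bond orders are of Wiberg's kind, in the IAO basis, at B3LYP-D3(BJ)/def2-SVP. How far has each new bond come in the two members, and how do the distances stand when the members are set against each other? Side by side, the two members are about the same in the N1-C9 distance, the N3-C4 distance, the share of its change in bond order that N1-C9 has made and the share of its change in bond order that N3-C4 has made, all at the transition state. As for the position on the path, the transition state is early in both members.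

The remaining question is where the step ends, with the ring closed and both new bonds in place. For the two products, the reaction energy in electronic energy between the separate, relaxed molecules of the two sides at ωB97M-V/def2-TZVP//B3LYP-D3(BJ)/def2-SVP in the gas phase for the cyanomethyl member, -32.9 kcal/mol, and that for the methoxymethyl member, -32.9 kcal/mol, are about the same.

The two barriers also stand side by side on the method that produced the geometries: the barrier in electronic energy above the separated molecules at B3LYP-D3(BJ)/def2-SVP in the gas phase for the cyanomethyl member, 14.4 kcal/mol, is lower than that for the methoxymethyl member, 17.2 kcal/mol.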